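Student: How high is the barrier for splitting `N#CC=C(N)N` into `C#CN` and `N#CN`, and what does the transition state look like?

Tutor: Let us begin where somebody with only the drawings begins. The forecaster thought at once of a four-centre fragmentation. It reasoned that four atoms in so small a ring could not all overlap well at one moment, and it expected a heavy electronic penalty from that. The forecaster argued that the substituents would soften this penalty. In the forecaster's view the second amino group on the alkene carbon would support that carbon as the other nitrogen leaves. The forecaster pictured the cyano carbon as electrophilic, so that the nitrogen lone pair could begin to attach there. It reasoned that such a polar imbalance should keep the barrier below that of a purely hydrocarbon split of the same kind. The forecaster assumed that the products would lose the extended conjugation of the reactant. It concluded that the transition state would therefore be late, with the breaking carbon-nitrogen bond expected to be long and the new one expected to be fairly well formed.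

Now read the labelled reaction yourself: `N#[C:9][CH:8]=[C:5](N)[NH2:1]>>N[C:5]#[CH:8].N#[C:9][NH2:1]`. In the reactant N1 is an amino nitrogen on C5, C5 is doubly bonded to C8, and C8 carries the cyano carbon C9. In the products N1 sits on C9. Between the two drawings N1-C9 forms, C8-C9 breaks and C5-N1 breaks, while C5 and C8 are drawn with a triple bond in the product. The reacting atoms N1, C5, C8 and C9 form a ring of four atoms at the transition state.

The geometry comes next. The calculation gives N1-C9 at 1.53 Å and C8-C9 at 1.55 Å and C5-N1 at 2.17 Å at the transition state. To say how much bonding stands behind these lengths we need a convention: the charges are IAO charges and the bond orders are of Wiberg's kind, in the IAO basis, at B3LYP-D3(BJ)/def2-SVP on the data set's geometries. The calculation finds a bond order of 0.81 for N1-C9 at the transition state and a bond order of 1.95 for C5-C8. For the two breaking bonds, the bond order of C5-N1 at the transition state, 0.33, is smaller than that of C8-C9, 0.87. As shares of each bond's change, C5-N1 has made 71% of its change in bond order at the transition state, and C8-C9 has made 25% of its change in bond order. For the new bond, N1-C9 has made 66% of its change in bond order. Over the whole ring, on average the three forming and breaking bonds stand at 54% of their change in bond order. The calculation also gives a synchronicity of 0.73 at the transition state. The charges in the ring include a charge of -0.52 e on N1 at the transition state and a charge of 0.15 e on C5.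

Your question about the height can now be taken up, and a word on conventions is needed again: what follows is electronic energy at B3LYP-D3/TZVP in the gas phase wherever nothing else is named, with each barrier counted from the reactant as the data set optimised it on its own. The RGD1 data set reports no path followed from this saddle point at a DFT level; it assigned the saddle point to this reaction with a trained classifier; the energies, at B3LYP-D3/TZVP, are the set's own, and the bond orders and charges are ours, at B3LYP-D3(BJ)/def2-SVP on the set's geometries. For the fragmentation the calculation gives a barrier of 99.2 kcal/mol in electronic energy at B3LYP-D3/TZVP in the gas phase (above the reactant as the data set optimised it on its own). For the two sides it gives a reaction energy of 58.4 kcal/mol in electronic energy at B3LYP-D3/TZVP in the gas phase (between the molecules of the two sides, each as the data set optimised it on its own). For the back reaction that leaves a 40.8 kcal/mol reverse barrier in electronic energy at B3LYP-D3/TZVP in the gas phase (above the separate products, each as the data set optimised it on its own).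

That brings us to the verdicts, item by item. On the height: the blind forecast of 58.0 kcal/mol for the barrier in electronic energy at B3LYP-D3/TZVP in the gas phase (above the reactant as the data set optimised it on its own) was 41.2 kcal/mol too low. On the place of the saddle point: the blind forecast that the transition state would be late does not hold: the saddle point is central. On the new bond: the blind forecast of 1.75 Å for N1-C9 at the transition state was 0.22 Å too long. On the breaking carbon-nitrogen bond: the forecast of 1.95 Å for C5-N1 was 0.22 Å too short.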